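The ring in which the bonds change belongs to the step `[H]/[N:1]=[C:8](\C)N.C[NH:6][CH:3](N)[CH3:7]>>C/[N:6]=[CH:3]\N.C[C:8](N)([NH2:1])[CH3:7]`: at the saddle point it holds six atoms, N1, C8, C7, C3, N6 and H6. In this step, as in every member of its class, a carbon-carbon bond forms, a hydrogen-nitrogen bond forms, a carbon-carbon bond breaks, a hydrogen-nitrogen bond breaks, a carbon-nitrogen single bond becomes a double bond and a carbon-nitrogen double bond becomes a single bond; the members are steps that start from two molecules, all from a public data set and recomputed here. Membership goes by the changing bonds and by which of them share an atom, not by what else the molecules bear; the largest member has 10 non-hydrogen atoms.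

One molecule is `[H]/[N:1]=[C:8](\C)N`. Its carbon C8 bears a methyl group and an amino group and stands double-bonded to N1, and N1 carries one hydrogen. The other molecule is `C[NH:6][CH:3]([CH3:7])N`. Its carbon C3 bears an amino group, one hydrogen, the methyl carbon C7 and the nitrogen N6, and N6 carries a methyl group and the hydrogen H6. C7-C3 breaks and C8-C7 forms. H6-N6 breaks and N1-H6 forms. C3-N6 rises to a double bond and C8-N1 drops to a single bond. In `C/[N:6]=[CH:3]\N`, C3 now bears one hydrogen and the amino group beside its double bond to N6, and N6 has the methyl group as its one other neighbour. In `C[C:8]([CH3:7])(N)[NH2:1]`, C8 now has four single bonds: two to methyl carbons, one of them C7, one to an amino group, and one to N1, which now carries the former H6 as its second hydrogen.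

B3LYP-D3(BJ)/def2-SVP for energies, geometries and harmonic frequencies alike, ideal gases at 298.15 K and 1 atm each; in this class two molecules meet at the saddle point, and barriers count from the separated molecules. Zero-point energy, thermal enthalpy and entropy all change on the way up; the first two changes, and minus the temperature times the third, make the electronic barrier a free energy of activation. This step's barrier: 58.9 kcal/mol in electronic energy, 65.7 kcal/mol in free energy; the correction is +6.8 kcal/mol. By itself the entropy term is +11.2 kcal/mol: two molecules that moved freely are one unit at the saddle point, and that motion is now vibration. In the 91 steps counted for this class the median correction is +10.5 kcal/mol, four in five from +8.4 kcal/mol to +11.7 kcal/mol; this step's correction lies under that range. On a further step of the class add 10.5 kcal/mol to the electronic barrier and keep a margin of 2.1 kcal/mol: that held in at least four of five counted steps. For this step the sum is 69.4 kcal/mol, the computed barrier 65.7 kcal/mol: a gap of 3.7 kcal/mol, outside the margin. With the geometries unchanged, a better level, ωB97M-V/def2-TZVP, gives this step an electronic barrier of 69.5 kcal/mol.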